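`O[C:2](O)=[O:8].N/[CH:1]=[CH:5]\O`

Let us take this case bond by bond. Two bonds have to be made: C2-C1 forms and O8-C5 forms. Two others give way: C5-C1 drops to a single bond, and C2-O8 drops to a single bond as well. Nothing is broken outright, so every atom of the two partners ends up in the product.

Who are the partners? One is `O[C:2](O)=[O:8]`, a carbon that carries two hydroxyl groups and the doubly bonded oxygen O8. The other is `N/[CH:1]=[CH:5]\O`, an alkene with an amino group on C1 and a hydroxyl group on C5. Join them as described and you get `N[C@@H:1]1[C:2](O)(O)[O:8][C@@H:5]1O`. Count the ring with me: C1, C2, O8, C5, and back to C1. Four atoms, one of them oxygen. The reacting atoms form that same ring of four at the transition state.

Now write down what the drawing leaves open. How high is the barrier? Where on the path does the transition state lie? Do the two new bonds change side by side, or does one wait for the other? The drawn structures are silent on all three, so you walk the path from the reactant end and read the answers as they come.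

Two conventions come before any reading. On words: by bond order is meant the Wiberg bond order in the IAO basis, by charge the IAO charge. On energies: what follows is electronic energy at B3LYP-D3(BJ)/def2-SVP in the gas phase wherever nothing else is named, with each barrier counted from the complex of the two partners.

Start near the reactant end and look at the two gaps that have to close, carbon to carbon and oxygen to carbon. The calculation finds that at 27% of the stretch of the path in which the bonds change the electronic energy at B3LYP-D3(BJ)/def2-SVP in the gas phase is 60.9 kcal/mol above the complex of the two partners, with C2-C1 at 1.93 Å (bond order 0.31), O8-C5 at 2.34 Å (0.04). Keep both pairs of values in your notes.

What comes next on the way? The top of the path. According to the calculation, the transition state comes at 42% of the stretch of the path in which the bonds change. How high is it there? The calculation gives a barrier of 69.2 kcal/mol in electronic energy above the complex of the two partners at B3LYP-D3(BJ)/def2-SVP in the gas phase. On the same geometry it gives a barrier of 63.7 kcal/mol in electronic energy above the complex of the two partners at ωB97M-V/def2-TZVP//B3LYP-D3(BJ)/def2-SVP in the gas phase.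

Does the path pause anywhere between the two ends? By the calculation, the path has a single stage.

Now go on to the product end and look at the same two contacts again, which by now are two sides of the ring of four. The calculation finds that at 99% of the stretch of the path in which the bonds change the electronic energy at B3LYP-D3(BJ)/def2-SVP in the gas phase is 37.1 kcal/mol above the complex of the two partners, with C2-C1 at 1.53 Å (bond order 0.91), O8-C5 at 1.62 Å (0.80). Set these values beside the ones in your notes and judge for yourself what each contact has done.

One question is still open, the one about sequence. Which of the two new bonds moves while the other waits? The calculation settles it: along the path O8-C5 lags behind C2-C1.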